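At the reactant end of the path two molecules lie side by side, with every bond still as drawn. One is the diazo compound `COC(=O)[C:2](C#N)=[N+:8]=[N-:9]`. Its carbon C2 carries a methyl ester group and a cyano group and is doubly bonded to N8, which bears a formal positive charge; the terminal nitrogen N9 bears the formal negative charge. The other molecule is cyclopropene, `C1[CH:3]=[CH:5]1`, a ring of three carbons whose double bond joins C3 and C5.

What has to happen to reach `COC(=O)[C@:2]1(C#N)[N:8]=[N:9][C@H:5]2C[C@@H:3]12`? Reading the two ends against each other, C2-C3 forms and N9-C5 forms. The drawn double bond C2-N8 drops to a single bond, and C3-C5 drops to a single bond as well. The atoms C2, N8, N9, C5 and C3 are then joined in a new ring of five, fused to the ring of three that cyclopropene brought along. The whole change is written as `COC(=O)[C:2](C#N)=[N+:8]=[N-:9].C1[CH:3]=[CH:5]1>>COC(=O)[C@:2]1(C#N)[N:8]=[N:9][C@H:5]2C[C@@H:3]12`.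

Three things are open. How high is the climb? Where on the path does the transition state lie? And do the two new bonds close one after the other or side by side?

To follow the bonds a measure is needed, and to follow the energy a convention. For the measure, bond orders are Wiberg bond orders in the IAO basis. For the convention, the level is B3LYP-D3(BJ)/def2-SVP in the gas phase and the energies are given in electronic energy, unless something else is named; a barrier is counted from the complex of the two partners.

Where do the four atoms of the two new bonds stand near the start of the stretch, and what has been paid in energy there? The two distances to look at are those between C2 and C3 and between N9 and C5. 4% into the stretch of the path in which the bonds change, the electronic energy at B3LYP-D3(BJ)/def2-SVP in the gas phase stands at 8.2 kcal/mol above the complex of the two partners; C2-C3 is 2.62 Å long (bond order 0.06), N9-C5 is 2.53 Å long (0.07).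

Where does the top come? In the calculation, the transition state comes at 33% of the stretch of the path in which the bonds change. By the bond changes, judged by how far the bond changes have come, the transition state is early.

How high is that top? The path itself shows a barrier of 14.7 kcal/mol in electronic energy above the complex of the two partners at B3LYP-D3(BJ)/def2-SVP in the gas phase. On the same geometries the second method yields a barrier of 17.6 kcal/mol in electronic energy above the complex of the two partners at ωB97M-V/def2-TZVP//B3LYP-D3(BJ)/def2-SVP in the gas phase.

Beyond the top, the same two distances are the thing to watch, along with the position of the energy against the starting complex. 75% into the stretch of the path in which the bonds change, the electronic energy at B3LYP-D3(BJ)/def2-SVP in the gas phase stands at 12.3 kcal/mol below the complex of the two partners; C2-C3 is 1.83 Å long (bond order 0.79), N9-C5 is 1.79 Å long (0.80).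

There remains the question of sequence between the carbon-carbon bond and the nitrogen-carbon bond. Followed over the whole stretch, along the path N9-C5 and C2-C3 change together.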